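The groups on and next to the reacting atoms can be read straight off the drawing of the step: `[CH:7]#[N+:4][CH2-:1].C[C:8](C)=[CH:3]C=O>>C[C:8]1(C)[CH:7]=[N:4][CH2:1][C@@H:3]1C=O`. One molecule, `[CH:7]#[N+:4][CH2-:1]`, is the nitrile ylide, and it holds three heavy atoms in a chain: C7, N4 and C1. Its two ends carry hydrogens alone: C7 bears one hydrogen and C1 bears two. N4, in the middle, is bonded to these two carbons and to nothing else. A positive formal charge is drawn on N4 and a negative one on C1, and a triple bond joins C7 to N4. The other molecule, `C[C:8](C)=[CH:3]C=O`, is an unsaturated aldehyde, and its reacting atoms are the two carbons of its carbon-carbon double bond, C8 and C3. C8 bears two methyl groups and no hydrogen. C3 bears one hydrogen and the formyl group, whose carbon is bonded directly to C3. As drawn, from left to right, this step is a 1,3-dipolar cycloaddition of a nitrile ylide to an alkene.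

Two bonds form between the partners. C7-C8 forms between the hydrogen-bearing end of the ylide and the carbon with the two methyl groups. C1-C3 forms between the methylene end of the ylide and the carbon with the formyl group. C8-C3 drops to a single bond. In the drawn product, `C[C:8]1(C)[CH:7]=[N:4][CH2:1][C@@H:3]1C=O`, the formal charges are gone, and C7 and N4 are joined by a double bond. Reading round the product, C8 is joined to C7, C7 to N4, N4 to C1, C1 to C3, and C3 back to C8, so a five-membered ring closes. The two methyl groups stay on C8, which is now bonded to four carbons: both methyl carbons, C7 and C3. C3 keeps its hydrogen and its formyl group and is drawn with a defined configuration. C1 is now a ring methylene between N4 and C3, and C7 keeps its one hydrogen as the imine carbon of the ring. Every atom of the two partners is found in the product.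

How far a bond has come means the share that it has made of its change in Wiberg bond order between the path's two ends; energies are electronic, at B3LYP-D3(BJ)/def2-SVP, in the gas phase, counted from the complex of the two partners. 6.8 kcal/mol up to the saddle point, -56.8 kcal/mol from end to end of the path. The saddle point in numbers: C7-C8 2.23 Å (bond order 0.30) and C1-C3 2.79 Å (bond order 0.13). The 166 steps of its class, computed alike, have a median of 23% for how far the two forming bonds have come at the saddle point, and eight of ten lie between 17% and 27%; here it is 22% on the mean: this step lies inside that span. Of these steps the half with a reaction energy of -61.9 kcal/mol or under has its saddle points at a median of 22%, the other half at 24%: in this class the bonds have come less far at the saddle points of the more downhill steps; this step is of the less downhill half. Three classes, computed alike and ordered by their median reaction energies, each with that median and, behind it, the median of how far the bonds have come at its saddle points: this step's own class, 166 steps: -61.9 kcal/mol, 23%; 90 steps of the kind a [3,3]-sigmatropic rearrangement of an allylic imidate to an amide (the Overman type): -19.1 kcal/mol, 45%; 74 steps of the kind a loss of dinitrogen from a 2,5-disubstituted tetrazole to a nitrile imine: +20.4 kcal/mol, 68%. Eight of ten or more of the steps of this step's class keep within 6 points of its median; allow for as much on a next step of the class; less far the more downhill that next step is. For steps of this kind the more reliable ωB97M-V/def2-TZVP puts the reaction energy about 8 kcal/mol lower than B3LYP-D3(BJ)/def2-SVP does, which would make it about -65 kcal/mol for this step. At ωB97M-V/def2-TZVP the median reaction energy for this step's class would be about -70 kcal/mol in place of -61.9 kcal/mol.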